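Here is the drawing I have to reason from: `C[C:8](c1ccc(C#N)cc1)=[CH2:3].C[C:2](=[O:10])[O:7][OH:5]>>C[C@:8]1(c2ccc(C#N)cc2)[CH2:3][O:5]1.C[C:2]([OH:10])=[O:7]`.

The forecaster reasoned that the methyl and aryl groups would make this alkene electron-rich. It reasoned that the para cyano group would pull density back from the ring and the alkene, and that this would raise the barrier somewhat.

As drawn, from left to right, this step is an epoxidation of an alkene by a peracid (the Prilezhaev reaction). Partner A is `[CH2:3]=[C:8](C)c1ccc(C#N)cc1`, which bears C3 and C8, and partner B is `C[C:2](=[O:10])[O:7][OH:5]`, which bears C2, H5, O5, O7 and O10.

I read the bonds off the drawing. C3-O5 and C8-O5 form. H5-O10 forms. O5-H5 and O5-O7 break. That makes three bonds formed and two broken. C3-C8 drops to a single bond. O7-C2 rises to a double bond, and C2-O10 drops to a single bond. O5 moves across to the alkene carbons, and H5 moves over to O10.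

Back to the forecaster's thinking. The forecaster argued that a free energy counted from separated molecules would carry an entropy penalty for bringing two molecules together. The forecaster concluded with one firm figure for the barrier. The forecaster expected an asymmetric transition state. It reasoned that the benzylic C8 could bear positive charge better than C3. O5 should therefore draw closer to the terminal C3 and stay further from C8. The forecaster guessed a C3-O5 length still long against a finished carbon-oxygen single bond. The forecaster thought the O5-H5 bond would be only beginning to break, since the proton shift should trail the oxygen transfer. It expected that bond to be stretched only a little. The forecaster pictured the oxygen transfer as partly advanced and the hydrogen transfer as barely started. It pictured the oxygen-oxygen bond as stretched and still uncleaved. It concluded that the transition state would be central, roughly midway along the coordinate.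

I turn to the calculation now. The path runs in one stage. The saddle point shows a single imaginary frequency of 457i cm-1. Of the stretching of the several forming and breaking bonds in the imaginary mode, C3-O5 makes up 46%. Of the stretching of the several forming and breaking bonds in the imaginary mode, O5-O7 makes up 33%.

C3-O5 is my next bond. I write down a C3-O5 distance of 1.43 Å at the product end of the path. Next comes a C3-O5 distance of 1.92 Å at the transition state. The forecast of 2.00 Å for C3-O5 came out 0.08 Å too long, which counts as a hit.

On to the oxygen-hydrogen bond. For O5-H5 I have an O5-H5 distance of 0.99 Å at the reactant end of the path, then an O5-H5 distance of 1.01 Å at the transition state. The forecast of 1.05 Å for O5-H5 came out 0.04 Å too long, which counts as a hit.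

Three bonds remain. C8-O5 at the transition state, 2.32 Å, is longer than C3-O5, 1.92 Å. For the peroxide link I note an O5-O7 distance of 1.43 Å at the reactant end of the path, then an O5-O7 distance of 1.83 Å at the transition state. H5 is heading for O10, and there I find an H5-O10 distance of 1.62 Å.

Lengths alone leave me short of a measure of progress. Charges are IAO charges and bond orders are Wiberg bond orders in the IAO basis, at B3LYP-D3(BJ)/def2-SVP.

How far has each bond come? C3-O5 stands at 43% of its change in bond order at the transition state, and O5-O7 stands at 48% of its change in bond order. C8-O5 stands at 20% of its change in bond order. H5-O10 stands at 13% of its change in bond order, and O5-H5 stands at 11% of its change in bond order. On average the several forming and breaking bonds stand at 27% of their change in bond order. The blind forecast that the transition state would be central does not hold: this is an early transition state.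

Now the charge between the partners. Partner A has given up 0.32 e of charge at the transition state, and partner B has taken up 0.32 e of charge at the transition state. On the departing oxygen I see a charge of -0.16 e on O7 at the reactant end of the path, then a charge of -0.33 e on O7 at the transition state.

Energies are the last thing on my page. The level is ωB97M-V/def2-TZVP//B3LYP-D3(BJ)/def2-SVP in the gas phase and the energies are given in free energy (harmonic, 1 M), unless something else is named; a barrier is counted from the separated molecules. For the whole step I note a -49.1 kcal/mol reaction energy in free energy (harmonic, 1 M) between the separate, relaxed molecules of the two sides at ωB97M-V/def2-TZVP//B3LYP-D3(BJ)/def2-SVP in the gas phase.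

What does reaching the saddle point cost each partner? The electronic distortion energy of partner B at B3LYP-D3(BJ)/def2-SVP in the gas phase, 26.2 kcal/mol, is larger than that of partner A, 2.1 kcal/mol. Beside it stands an electronic interaction energy of -17.3 kcal/mol between the two distorted partners at the transition state at B3LYP-D3(BJ)/def2-SVP in the gas phase.

Two barriers remain to write down. I note a barrier in electronic energy above the separated molecules at B3LYP-D3(BJ)/def2-SVP in the gas phase that comes to 11.1 kcal/mol.

The step has to pass a barrier in free energy (harmonic, 1 M) above the separated molecules at ωB97M-V/def2-TZVP//B3LYP-D3(BJ)/def2-SVP in the gas phase that comes to 32.1 kcal/mol. The blind forecast of 27.0 kcal/mol for the barrier in free energy (harmonic, 1 M) above the separated molecules at ωB97M-V/def2-TZVP//B3LYP-D3(BJ)/def2-SVP in the gas phase came out 5.1 kcal/mol too low.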